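Let us look at what sits on the reacting atoms in the step we have written on the board: `CS[c:1]1o[cH:7][cH:6][cH:9]1.Fc1cc(F)cc([CH:4]=[O:8])c1>>CS[C@@:1]12O[C@@H:7]([CH:6]=[CH:9]1)[O:8][C@@H:4]2c1cc(F)cc(F)c1`. In the five-membered ring, C1 carries the methylthio group and the ring oxygen. C7, at the other side of that same oxygen, carries a hydrogen. In the aldehyde, C4 carries a hydrogen and a phenyl ring with two fluorine atoms, and O8 is the carbonyl oxygen.

Two bonds form: C1-C4 and C7-O8. C4-O8 drops to a single bond, C1-C9 and C6-C7 each drop to a single bond, and C9-C6 rises to a double bond. In the product, C1 and C7 are still joined through the ring oxygen.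

The step drawn here, read from left to right, is a hetero-Diels-Alder reaction of a diene with a heterodienophile.

We have one set of structures to work with. The saddle point and the minima on both sides were optimised at B3LYP-D3(BJ)/def2-SVP in the gas phase, and every other level we meet is a single point on those geometries. The calculation finds an exo saddle point, in which the reacting atoms form a ring of six atoms.

So we have open questions on the board. How high is this saddle point at the level that located it? What do the other levels give on the same structures? And how do the two sides of the equation stand against each other at each level?

Energies are given in electronic energy at B3LYP-D3(BJ)/def2-SVP in the gas phase and a barrier is counted from the separated molecules, unless something else is named.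

The optimisation itself yields a barrier of 22.7 kcal/mol in electronic energy above the separated molecules at B3LYP-D3(BJ)/def2-SVP in the gas phase. Our first single point carries a barrier of 34.2 kcal/mol in electronic energy above the separated molecules at B3LYP/def2-SVP//B3LYP-D3(BJ)/def2-SVP in the gas phase. The second comes to a barrier of 18.6 kcal/mol in electronic energy above the separated molecules at PBE0-D3(BJ)/def2-SVP//B3LYP-D3(BJ)/def2-SVP in the gas phase. The third stands at a barrier of 21.5 kcal/mol in electronic energy above the separated molecules at M06-2X/6-31G(d)//B3LYP-D3(BJ)/def2-SVP in the gas phase. The fourth comes to a barrier of 28.6 kcal/mol in electronic energy above the separated molecules at ωB97X-D/def2-TZVP//B3LYP-D3(BJ)/def2-SVP in the gas phase.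

Now we turn to the two ends of the equation. The optimised minima yield a reaction energy of 7.4 kcal/mol in electronic energy between the separate, relaxed molecules of the two sides at B3LYP-D3(BJ)/def2-SVP in the gas phase. Our first single point carries a reaction energy of 18.7 kcal/mol in electronic energy between the separate, relaxed molecules of the two sides at B3LYP/def2-SVP//B3LYP-D3(BJ)/def2-SVP in the gas phase. The second comes to a reaction energy of -0.4 kcal/mol in electronic energy between the separate, relaxed molecules of the two sides at PBE0-D3(BJ)/def2-SVP//B3LYP-D3(BJ)/def2-SVP in the gas phase. The third stands at a reaction energy of -0.2 kcal/mol in electronic energy between the separate, relaxed molecules of the two sides at M06-2X/6-31G(d)//B3LYP-D3(BJ)/def2-SVP in the gas phase. The fourth comes to a reaction energy of 7.5 kcal/mol in electronic energy between the separate, relaxed molecules of the two sides at ωB97X-D/def2-TZVP//B3LYP-D3(BJ)/def2-SVP in the gas phase.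

Back to the saddle point, where we write the shifts against the geometry's own level, in the same order. For our first pair of levels, at B3LYP-D3(BJ)/def2-SVP, in electronic energy, the D3(BJ) dispersion term lowers the barrier, counted from the separated molecules, by 11.5 kcal/mol. Moving along the board, from B3LYP-D3(BJ)/def2-SVP to PBE0-D3(BJ)/def2-SVP//B3LYP-D3(BJ)/def2-SVP the barrier, counted from the separated molecules, falls by 4.1 kcal/mol; both barriers are in electronic energy in the gas phase. Next, from B3LYP-D3(BJ)/def2-SVP to M06-2X/6-31G(d)//B3LYP-D3(BJ)/def2-SVP the barrier, counted from the separated molecules, falls by 1.2 kcal/mol; both barriers are in electronic energy in the gas phase. And at the end of our row, from B3LYP-D3(BJ)/def2-SVP to ωB97X-D/def2-TZVP//B3LYP-D3(BJ)/def2-SVP the barrier, counted from the separated molecules, rises by 5.9 kcal/mol; both barriers are in electronic energy in the gas phase.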